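`C[C:3](C)=[CH:8]C[C:6](C)(O)[CH:7]=O`

The bonds that change in this rearrangement lie in a ring of four atoms at the transition state: C3, C8, C6 and C7. In the reactant `C[C:3](C)=[CH:8]C[C:6](C)(O)[CH:7]=O`, C3 and C8 are the two carbons of the trisubstituted alkene; C3 bears two methyl groups, and C8 is linked through a methylene group to C6. The carbon C6 carries a methyl group, a hydroxyl group and the formyl carbon C7. In the product `C[C:3](C)([CH:7]=O)[CH:8]1C[C:6]1(C)O`, the formyl group stands on C3, and C8, the methylene carbon and C6 make up a three-membered ring as drawn.

Read off the two structures, the changes are these. C6-C7 breaks, which frees the formyl group from the carbinol carbon. C3-C7 forms, which attaches that group to the dimethyl-substituted carbon. C6-C8 forms, and this closes the cyclopropanol. C3-C8 drops to a single bond. Formally, then, the sigma bond between C6 and C7 is added across the alkene within one molecule.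

The drawn structures leave several things open. Do these changes take place in one stage or in several? Where on the path does the transition state lie? Which of the two new bonds has come further there? And how high is the barrier for a process that passes through so small a ring?

Two conventions are needed for what comes next: by bond order is meant the Wiberg bond order in the IAO basis, by charge the IAO charge. For the energies, the level is B3LYP-D3(BJ)/def2-SVP in the gas phase and the energies are given in electronic energy, unless something else is named; a barrier is counted from the minimum at the reactant end of the path.

On the shape of the path, along the path the bonds change in one stage. As to the location of the saddle point, the transition state comes at 46% of the stretch of the path in which the bonds change, and judged by how far the bond changes have come, the transition state is central. For the two new bonds, the analysis finds that at the transition state, C3-C7 is further along than C6-C8. No further ranking among the three bonds is offered in this discussion.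

The region of the summit is the place to inspect how the formyl carbon C7 stands between the atom it leaves, C6, and the atom it joins, C3, and how close C6 and C8 have come. Just past the saddle point, at 49% of the stretch of the path in which the bonds change the electronic energy at B3LYP-D3(BJ)/def2-SVP in the gas phase is 67.8 kcal/mol above the minimum at the reactant end of the path, with C6-C8 at 2.02 Å (bond order 0.31), C3-C7 at 1.72 Å (0.64), C6-C7 at 2.05 Å (0.39).

What remains to be examined is the product end of the stretch, where the three-membered ring and the new quaternary centre at C3 are of interest. There, at 98% of that stretch the energy is 29.7 kcal/mol, with C6-C8 at 1.62 Å (bond order 0.85), C3-C7 at 1.54 Å (0.92), C6-C7 at 2.52 Å (0.04).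

The height of the path is the last question. The calculation gives a barrier of 68.3 kcal/mol in electronic energy above the minimum at the reactant end of the path at B3LYP-D3(BJ)/def2-SVP in the gas phase. A single-point evaluation on the same geometries yields a barrier of 69.3 kcal/mol in electronic energy above the minimum at the reactant end of the path at ωB97M-V/def2-TZVP//B3LYP-D3(BJ)/def2-SVP in the gas phase.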